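The bonds to be made and broken can be read from the labels of `COC[C:7](/[CH:2]=[CH:5]\[CH:9]=[CH:3]\C)=[C:6]=O>>COC[C:7]1=[CH:2][CH:5]=[CH:9][C@H:3](C)[C:6]1=O`. As drawn, from left to right, this step is a six-electron ring closure of a dienylketene to a cyclohexa-2,4-dienone. The reactant is a ketene: C6 carries the oxygen and is double-bonded to C7, and C7 also carries a methoxymethyl group and an open carbon chain. That chain runs through C2, C5, C9 and C3, with double bonds at C2-C5 and C9-C3, and a methyl group sits on its end atom, C3. The one bond that has to be made is C6-C3, which joins the central ketene carbon to the methyl-bearing end of the chain. As drawn, no bond breaks outright. C6-C7 drops to a single bond, as do C2-C5 and C9-C3. C7-C2 rises to a double bond, and C5-C9 rises to a double bond. The product has a new six-membered carbon ring. C6 is now a ring ketone carbon between C7 and C3, and C3 now bears a hydrogen and the methyl group as a drawn stereocentre. Geometries from B3LYP-D3(BJ)/def2-SVP; on them electronic energies in the gas phase, barriers from the reactant at its lowest located minimum. 8.0 kcal/mol at B3LYP-D3(BJ)/def2-SVP, 10.7 kcal/mol at ωB97M-V/def2-TZVP: this step's barrier moves by +2.7 kcal/mol between the two. The 115 steps of its class computed alike show +2.8 kcal/mol in the median for that change, eight of ten between +2.0 kcal/mol and +3.5 kcal/mol: this step lies inside that span. For a next step computed alike expect the barrier at ωB97M-V/def2-TZVP within 0.8 kcal/mol of its barrier at B3LYP-D3(BJ)/def2-SVP plus the class's median: in the class itself that held for eight of ten or more of the steps. Left as it stands, this step's 8.0 kcal/mol at B3LYP-D3(BJ)/def2-SVP lies 2.7 kcal/mol from its barrier at ωB97M-V/def2-TZVP; adding the median gives 10.8 kcal/mol and leaves 0.1 kcal/mol: within the allowance. This step is one of the 115 steps counted.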